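`C1C[N+:6]([O-:2])=[CH:7]C1.CC(=O)N=[C:5]=[S:8]`

Two new bonds have to be made here, C7-S8 and O2-C5, and you can read both off the reaction as drawn: `C1C[N+:6]([O-:2])=[CH:7]C1.CC(=O)N=[C:5]=[S:8]>>CC(=O)/N=[C:5]1\[O:2][N:6]2CCC[C@@H:7]2[S:8]1`. The step drawn here, read from left to right, is a 1,3-dipolar cycloaddition of a nitrone to an isothiocyanate. This way round at the carbon-sulfur double bond is one of several ways in which these two partners could add: at either double bond of the isothiocyanate group, and either way round at each; calculation alone does not settle which way such partners take in an experiment.

Now go through the structures with me. On the left you have a ring of five atoms. It holds N6, with a formal positive charge, double-bonded to C7, and N6 also carries O2, with a formal negative charge. The partner has an acetyl group on a nitrogen; that nitrogen is double-bonded to C5, and C5 is double-bonded to S8. What do you find on the right? A new ring of five atoms, made up of C5, O2, N6, C7 and S8, shares the bond between N6 and C7 with the old ring. C7-N6 drops to a single bond. S8-C5 drops to a single bond as well. The double bond from C5 to the acetyl-bearing nitrogen is still there, now outside the new ring. O2-N6 is drawn single on both sides. The three methylene groups of the old ring stay as they are.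

The drawing tells you which atoms end up bonded, and for the path itself you need two conventions. Energies are given in electronic energy at B3LYP-D3(BJ)/def2-SVP in the gas phase and a barrier is counted from the complex of the two partners, unless something else is named. The bond orders are of Wiberg's kind, in the IAO basis.

Where on the path does the transition state stand, then? The transition state lies at 44% of the stretch of the path in which the bonds change. And how high is it? The calculation gives a barrier of 13.3 kcal/mol above the complex of the two partners, in electronic energy at B3LYP-D3(BJ)/def2-SVP in the gas phase, and beside that stands a barrier of 11.8 kcal/mol above the complex of the two partners, in electronic energy at ωB97M-V/def2-TZVP//B3LYP-D3(BJ)/def2-SVP in the gas phase. The path runs in one stage. How far have the bond changes come at the saddle point? Judged by how far the bond changes have come at the transition state, 42% on average (under 40% early, over 60% late), the transition state is central; the per cent of the stretch says where it lies on the way, which is another measure. Which of the two new bonds has come further there? At the transition state, C7-S8 is less advanced than O2-C5.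

Do C7-S8 and O2-C5 change together or one after the other? Along the path O2-C5 changes before C7-S8. Where along the way does each reach the midpoint of its change? O2-C5 has made half of its change by 39% of the stretch of the path in which the bonds change, and C7-S8 has made half of its change by 63% of that stretch.

Put your finger on C7-S8 and O2-C5 now: 50% into the stretch of the path in which the bonds change, the electronic energy at B3LYP-D3(BJ)/def2-SVP in the gas phase stands at 13.1 kcal/mol above the complex of the two partners; C7-S8 is 2.67 Å long (bond order 0.31), O2-C5 is 1.59 Å long (0.70). Keep watching S8 and C7 on one side, O2 and C5 on the other: 98% into that stretch the energy stands at 2.2 kcal/mol; C7-S8 is 2.03 Å long (bond order 0.84), O2-C5 is 1.39 Å long (0.99). The path goes on beyond the point at 98% of that stretch: the energy there is still 5.6 kcal/mol above the minimum at the product end of the path. For the step as drawn you have a -3.4 kcal/mol reaction energy between the minima at the two ends of the path, in electronic energy at B3LYP-D3(BJ)/def2-SVP in the gas phase. For steps of this kind the more reliable ωB97M-V/def2-TZVP puts the reaction energy about 8 kcal/mol lower than B3LYP-D3(BJ)/def2-SVP does, which would make it about -11 kcal/mol for this step.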